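On the left stands one molecule, `C[S@@:1](=[O:6])[S:8][CH2:9]c1cccc(Cl)c1`, with a methyl group and an oxygen on sulfur S1 and a benzyl group, chlorine meta on its ring, on sulfur S8. On the right stand two molecules, `C[S:1][OH:6]` and `Clc1cccc([CH:9]=[S:8])c1`. The step drawn here, read from left to right, is a syn elimination of a thiosulfinate over five centres, giving a thiocarbonyl compound and a sulfenic acid.

In the starting molecule S1 has three partners, the methyl group, O6 and S8, and it is drawn with a fixed configuration. O6 is doubly bonded to S1 and carries nothing else. S8 links S1 to C9. C9 is a methylene carbon with two hydrogens, H9 among them, and the chlorinated benzene ring as its third group.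

On the product side the sulfenic acid is the small molecule: its S1 has two partners, the methyl group and O6, and no configuration is drawn there. Its O6 carries the former H9. In the thiocarbonyl compound C9 bears one hydrogen and the chlorinated ring, and S8 is a terminal sulfur. H9 passes from C9 to O6, so H9-O6 is the new bond and H9-C9 is lost. S8-S1 breaks, and this parts the two products. C9-S8 rises to a double bond, and S1-O6 drops to a single bond.

All energies are electronic energies in the gas phase; one set of geometries, optimised at B3LYP-D3(BJ)/def2-SVP, serves both levels; a reaction energy is the difference between the separate, relaxed molecules of the two sides. From B3LYP/def2-SVP to B3LYP-D3(BJ)/def2-SVP this step's reaction energy goes from 5.2 kcal/mol to 13.6 kcal/mol; the shift is +8.4 kcal/mol. In this class, with 83 steps counted, the same change of level shifts the reaction energy by +7.3 kcal/mol in the median, by +6.1 kcal/mol to +8.6 kcal/mol in eight of ten; this step, one of those counted, lies inside that span. For a further step of this class, the estimate of the reaction energy at B3LYP-D3(BJ)/def2-SVP is the value at B3LYP/def2-SVP plus 7.3 kcal/mol, allowing 1.3 kcal/mol, that span's farthest reach from its median; the margin tells how well the one level can stand in for the other in this class, not how accurate either is. This step by the rule: 5.2 kcal/mol plus 7.3 kcal/mol comes to 12.5 kcal/mol, where B3LYP-D3(BJ)/def2-SVP gives 13.6 kcal/mol, 1.1 kcal/mol away, inside the margin.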